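`COC(C[C@@:2]1([O:5]C)[N:9]=[N:4]1)OC`

How far have the two ring bonds on C2 stretched by the saddle point, and how high is that saddle point?

The step as drawn: `COC(C[C@@:2]1([O:5]C)[N:9]=[N:4]1)OC>>COC(C[C:2][O:5]C)OC.[N:9]#[N:4]`.

As drawn, from left to right, this step is a loss of dinitrogen from a diazirine to a carbene.

Reading the left side: the reactant holds a three-membered ring with a double bond between its two nitrogens. C2 is the ring carbon. It bears the methoxy oxygen O5 and a methylene, and that methylene leads on to a carbon with two methoxy groups. Reading the right side: C2-N9 and C2-N4 both break, N9 and N4 leave as dinitrogen, and C2 ends with just two bonds, one to O5 and one to the methylene. Nothing forms between separate atoms here, so all the open questions sit on the three ring atoms and O5. Do the two ring bonds open evenly? What happens at N9-N4? Does O5 take part? Does the charge on C2 shift?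

Starting point: the ring carries a C2-N9 distance of 1.45 Å at the reactant end of the path and a C2-N4 distance of 1.46 Å. The saddle point has a single imaginary frequency of 549i cm-1, and its geometry has C2-N9 at 1.71 Å and C2-N4 at 2.00 Å at the transition state.

For the rest I need a convention: the charges are IAO charges and the bond orders are of Wiberg's kind, in the IAO basis, at B3LYP-D3(BJ)/def2-SVP. With that, the bond order of C2-N4 at the transition state, 0.54, is smaller than that of C2-N9, 0.68. Progress per bond: C2-N9 stands at 28% of its change in bond order at the transition state, and C2-N4 stands at 43% of its change in bond order. Of the stretching of the two breaking bonds in the imaginary mode, C2-N9 makes up 40%. On average the two breaking bonds stand at 36% of their change in bond order at the transition state, and the transition state is early. The path runs in one stage.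

What about N9-N4, drawn double in the ring and triple in the product? The saddle point has an N9-N4 bond order of 2.32 at the transition state. And O5, drawn with a single bond to C2 on both sides? The optimised structure has a C2-O5 bond order of 1.24. The charge question: C2 starts with a charge of 0.34 e on C2 at the reactant end of the path and then carries a charge of 0.15 e on C2 at the transition state.

Now the energies. Unless something else is named, an energy here is an electronic energy with zero-point energy at ωB97M-V/def2-TZVP on geometries from B3LYP-D3(BJ)/def2-SVP in the gas phase, and a barrier is counted from the minimum at the reactant end of the path. In the calculation the climb comes out as a barrier of 28.6 kcal/mol in electronic energy with zero-point energy above the minimum at the reactant end of the path at ωB97M-V/def2-TZVP//B3LYP-D3(BJ)/def2-SVP in the gas phase. The step closes with a -7.9 kcal/mol reaction energy in electronic energy with zero-point energy between the minima at the two ends of the path at ωB97M-V/def2-TZVP//B3LYP-D3(BJ)/def2-SVP in the gas phase.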